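The bonds to be made and broken are read from the labelled reaction `C[CH:4](C)[CH2:3][CH2:1][OH:8]>>C[C:4](C)=[CH2:3].[O:8]=[CH2:1].[H][H]`. The steps of one class all share one pattern of changing bonds between the same elements; in this step a hydrogen-hydrogen bond forms, a carbon-carbon bond breaks, a carbon-hydrogen bond breaks, a hydrogen-oxygen bond breaks, a carbon-carbon single bond becomes a double bond and a carbon-oxygen single bond becomes a double bond; the members are steps that start from one molecule, taken from two public data sets and computed anew. The class takes in which changing bonds share an atom and leaves out all else in a structure; in size the members go up to 8 non-hydrogen atoms. Between the named atoms, H4-H8 is the one bond that forms, and C4-H4, C3-C1 and O8-H8 are the three that break. The reactant, `C[CH:4](C)[CH2:3][CH2:1][OH:8]`, is isopentyl alcohol, a saturated primary alcohol with an open chain. Its C1 is a methylene carbon that carries O8, and O8 is the oxygen of the hydroxyl group, with H8 as its hydrogen. C3 is a second methylene carbon, joined to C1 on one side and to C4 on the other. C4 is a tertiary carbon that bears two methyl groups and H4. At the saddle point the reacting atoms H4, C4, C3, C1, O8 and H8 form a ring of six atoms. C4-C3 rises to a double bond in `[CH2:3]=[C:4](C)C`, which is isobutene, and there C4 bears no hydrogen and C3 is a terminal methylene carbon. C1-O8 rises to a double bond in `[CH2:1]=[O:8]`, which is formaldehyde, and there C1 is bonded to O8 and two hydrogens, while O8 bears no hydrogen. The new H4-H8 bond is the whole of `[H][H]`, which is dihydrogen. Measured from the minimum at the reactant end of the path, the two barriers share one level, B3LYP-D3(BJ)/def2-SVP, which also gave geometries and harmonic frequencies; the gas counts as ideal, 1 atm, 298.15 K; in this class one molecule passes through the saddle point. To reach a free energy of activation the electronic barrier is corrected for zero-point energy, for thermal enthalpy and, through minus the temperature times its change, for entropy. This step has an electronic barrier of 80.2 kcal/mol; in free energy it stands at 71.8 kcal/mol: a correction of -8.4 kcal/mol. -0.6 kcal/mol is the entropy term by itself: translation and nearly all rotation of the single molecule carry through to the saddle point unchanged. Over 41 counted steps of the class: a median correction of -7.5 kcal/mol, -8.7 kcal/mol to -5.5 kcal/mol for four in five; this step's correction lies inside that range. With only the electronic barrier of a further step in hand: take off 7.5 kcal/mol, keep 2.0 kcal/mol as margin; at least four of five counted steps lay inside. 80.2 kcal/mol less 7.5 kcal/mol leaves 72.7 kcal/mol; computed: 71.8 kcal/mol; the gap, 0.9 kcal/mol, lies inside the margin. B3LYP-D3(BJ)/def2-SVP puts this step's electronic barrier too low: on the same geometries ωB97M-V/def2-TZVP gives 88.9 kcal/mol.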